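The bonds to sort out in `c1c2c(ccc1)c(F)ccc2[C@@H:7]([CH2:8]CNC1CCN(CC1)c1ccc(cc1C(F)(F)F)C#N)[O:2][C:3](C)=[O:1]>>[O:2]=[C:3](C)[OH:1].c12c(F)ccc(c2cccc1)/[CH:7]=[CH:8]/CNC1CCN(CC1)c1c(cc(C#N)cc1)C(F)(F)F`: O1-H8 forms, O2-C7 and C8-H8 break. Reading the atoms off the drawing: O1 and O2 both sit on C3, O1 is the carbonyl oxygen, and O2 is the ester oxygen joined to C7. H8 sits on C8, the carbon next to C7. So the carbonyl oxygen of the acetate group is the atom that picks up H8. In the products, C3-O1 becomes a single bond, C3-O2 turns into a double bond and C7-C8 rises to a double bond. The reaction is a loss of acetic acid from an acetate.

Next, the neighbours. C7 carries the fluoronaphthyl ring, the acetate oxygen and one hydrogen. C8 carries a methylene group, and that methylene is bonded to a secondary amine nitrogen. Beyond this nitrogen comes a six-membered ring, whose own nitrogen bears an aryl ring with a cyano and a trifluoromethyl group.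

Open questions: how far apart are O2 and C7 in the transition state, how far has H8 moved from C8, and how close is it to O1? In the reactant the computation yields an O2-C7 length of 1.46 Å at the start of the path, alongside C8-H8 measuring 1.09 Å at the path's reactant end. The saddle point shows lengths of 1.38 Å for O1-H8 and 2.13 Å for O2-C7 and 1.27 Å for C8-H8. The acid formed has O1-H8 of length 0.98 Å in the path's last minimum.

How much bonding do those saddle-point distances carry? Here, bond orders are Wiberg's, from GFN2-xTB. The three bonds to hydrogen and to C7 come out with a bond order of 0.31 for O1-H8 in the transition state, a bond order of 0.23 for O2-C7 and a bond order of 0.49 for C8-H8. Inside the acetate unit, the computed structure has a bond order of 1.40 for C3-O1, next to a bond order of 1.51 for C3-O2. For the alkene carbons, the calculation shows a bond order of 1.34 for C7-C8.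

Now the energy: what is the barrier, and where does the step end up?

Structures and energies stem from OrbMol v2 (a neural network potential). The potential mimics ωB97M-V/def2-TZVPD. A small network taught on similar steps at the potential's target DFT level corrected each electronic energy. For the energies, counting starts at the minimum on the reactant side, in gas-phase free energy (low modes after Grimme, at 298 K and 1 atm). The step requires a 35.7 kcal/mol barrier. Its balance comes out as an energy change of -0.4 kcal/mol between the two end minima, the products lying together as one complex. The barrier comes from one initial conformer. The correction enters the electronic energy only, and the thermal terms are the potential's own.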